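`Cl[C:9]([CH:1]=[CH2:2])=[CH2:3].O=C1C=CC(=O)[CH:8]=[C:4]1F`

Let us draw the ring of atoms in which the bonds change, and walk round it: C2, C1, C9, C3, C8, C4, and back to C2. Four of these belong to the diene `Cl[C:9]([CH:1]=[CH2:2])=[CH2:3]`. There C1 and C2 are the vinyl end, C9 carries the chlorine, and C3 is the methylene end on C9. The other two belong to the quinone `O=C1C=CC(=O)[CH:8]=[C:4]1F`, where C4 bears the fluorine and C8 is its neighbour with a hydrogen.

Now we read the changes off the drawing. C2-C4 forms and C3-C8 forms. C2-C1 drops to a single bond, C9-C3 drops to a single bond, and C4-C8 drops to a single bond. C1-C9 rises to a double bond. The product is `O=C1C=CC(=O)[C@H:8]2[CH2:3][C:9](Cl)=[CH:1][CH2:2][C@@:4]12F`, with the fluorine and the hydrogen at the two carbons shared by both rings, and the chlorine still on C9. The other double bond of the quinone and both carbonyl groups stay as they are drawn. At the saddle point the reacting atoms form a ring of six atoms, and the arrangement found is the exo one.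

Before any energy goes on the board we fix the convention: the level is B3LYP-D3(BJ)/def2-SVP in the gas phase and the energies are given in electronic energy, unless something else is named; a barrier is counted from the separated molecules. The saddle point and the minima on both sides were optimised at that level alone, and each of the three other levels is a single point on those structures.

Here are our questions. What does leaving the geometry's own level do to the barrier of this step? Which way does each shift go, and by how much? We take the three levels by basis set, beginning with the one that keeps the basis set of the geometry.

With that one, set against B3LYP-D3(BJ)/def2-SVP, ωB97X-D/def2-SVP//B3LYP-D3(BJ)/def2-SVP raises the barrier, counted from the separated molecules, by 4.3 kcal/mol, both in electronic energy in the gas phase. Next on the board, set against B3LYP-D3(BJ)/def2-SVP, ωB97X-D/6-311+G(d,p)//B3LYP-D3(BJ)/def2-SVP raises the barrier, counted from the separated molecules, by 5.3 kcal/mol, both in electronic energy in the gas phase. For the last of the three, set against B3LYP-D3(BJ)/def2-SVP, ωB97X-D/def2-TZVP//B3LYP-D3(BJ)/def2-SVP raises the barrier, counted from the separated molecules, by 7.7 kcal/mol, both in electronic energy in the gas phase.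

Those are the shifts; how high is the barrier itself in each case? At the geometry's own level we write down a barrier in electronic energy above the separated molecules at B3LYP-D3(BJ)/def2-SVP in the gas phase that comes to 12.0 kcal/mol. The first single point gives a barrier in electronic energy above the separated molecules at ωB97X-D/def2-SVP//B3LYP-D3(BJ)/def2-SVP in the gas phase that comes to 16.3 kcal/mol. Beside it we put a barrier in electronic energy above the separated molecules at ωB97X-D/6-311+G(d,p)//B3LYP-D3(BJ)/def2-SVP in the gas phase that comes to 17.3 kcal/mol. The last entry in this column is a barrier in electronic energy above the separated molecules at ωB97X-D/def2-TZVP//B3LYP-D3(BJ)/def2-SVP in the gas phase that comes to 19.7 kcal/mol.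

What about the reaction energy, in the same order of levels? For the geometry's own level the calculation finds a -44.5 kcal/mol reaction energy in electronic energy between the separate, relaxed molecules of the two sides at B3LYP-D3(BJ)/def2-SVP in the gas phase. Then comes a -52.9 kcal/mol reaction energy in electronic energy between the separate, relaxed molecules of the two sides at ωB97X-D/def2-SVP//B3LYP-D3(BJ)/def2-SVP in the gas phase. After it we note a -48.0 kcal/mol reaction energy in electronic energy between the separate, relaxed molecules of the two sides at ωB97X-D/6-311+G(d,p)//B3LYP-D3(BJ)/def2-SVP in the gas phase. The board closes with a -44.6 kcal/mol reaction energy in electronic energy between the separate, relaxed molecules of the two sides at ωB97X-D/def2-TZVP//B3LYP-D3(BJ)/def2-SVP in the gas phase.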